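`C[Si](C)(C)[C@@:8]1(C)[CH2:6][C:1](=O)[CH2:9]1`

The single change between the two structures is the group on C8: `CC1([Si](C)(C)C)CC(=O)C1` carries a trimethylsilyl group there, and `CC1(Oc2ccccc2)CC(=O)C1` carries a phenoxy group. Everything else is shared. Each molecule is a ketone built on a four-membered carbon ring, with a methyl group beside the varied group on the same ring carbon. Drawn with labels, the step for the trimethylsilyl member is `C[Si](C)(C)[C@@:8]1(C)[CH2:6][C:1](=O)[CH2:9]1>>C[Si](C)(C)[C:8](C)=[CH2:9].O=[C:1]=[CH2:6]`, and the phenoxy member breaks apart in the same way. The ring opens into two molecules: ketene, which holds C1 and C6, and an alkene, which holds C8 and C9 and keeps the varied group. C6-C8 breaks and C9-C1 breaks. C6-C1 rises to a double bond and C8-C9 rises to a double bond. The varied group stands directly on C8, an atom that loses a bond, and C9-C1 lies across the ring from C6-C8. How high is the barrier with each group? What happens to C6-C8, the bond at the substituted carbon, and to C9-C1, the bond across the ring? How evenly do the two give way, and where does the step end?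

The setting, unless another is named: electronic energy, ωB97M-V/def2-TZVP//B3LYP-D3(BJ)/def2-SVP, the gas phase; a barrier is measured from the reactant at its lowest located minimum. In the calculation, going from the phenoxy member to the trimethylsilyl member raises the barrier in electronic energy above the reactant at its lowest located minimum at ωB97M-V/def2-TZVP//B3LYP-D3(BJ)/def2-SVP in the gas phase by 1.5 kcal/mol, from 48.2 kcal/mol to 49.7 kcal/mol.

The transition states can now be taken one bond at a time. The bond at the changed carbon is C6-C8, and the question is how long it is at the saddle point. C6-C8 at the transition state of the trimethylsilyl member, 2.63 Å, is longer than that bond at the transition state of the phenoxy member, 2.57 Å. The opposite bond of the ring is C9-C1, one atom removed from the changed carbon. C9-C1 at the transition state of the trimethylsilyl member, 1.70 Å, is longer than that bond at the transition state of the phenoxy member, 1.61 Å. Within each member, the two ring bonds can also be set against each other. C9-C1 at the transition state of the phenoxy member, 1.61 Å, is shorter than C6-C8, 2.57 Å, and C6-C8 at the transition state of the trimethylsilyl member, 2.63 Å, is longer than C9-C1, 1.70 Å.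

Bond orders take up the progress of the two breaking bonds, and here the bond orders are of Wiberg's kind, in the IAO basis, at B3LYP-D3(BJ)/def2-SVP. Across the two members, the mean share of their change in bond order that the two breaking bonds have made at the transition state of the trimethylsilyl member, 51%, is larger than that at the transition state of the phenoxy member, 43%. Which bond has come further within each member? C6-C8 is further along than C9-C1 at the transition state of the phenoxy member, and C6-C8 is further along than C9-C1 at the transition state of the trimethylsilyl member. How evenly the two bonds change is given by the synchronicity. The synchronicity at the transition state of the phenoxy member, 0.35, is smaller than that at the transition state of the trimethylsilyl member, 0.59. As for the place of the saddle point on the path, the transition state is central in both members. The step ends at two separate molecules, ketene and the substituted alkene. The reaction energy in electronic energy between the separate, relaxed molecules of the two sides at ωB97M-V/def2-TZVP//B3LYP-D3(BJ)/def2-SVP in the gas phase for the phenoxy member, 23.8 kcal/mol, is lower than that for the trimethylsilyl member, 25.2 kcal/mol. For the geometry calculation itself, the barrier in electronic energy above the reactant at its lowest located minimum at B3LYP-D3(BJ)/def2-SVP in the gas phase for the phenoxy member, 40.4 kcal/mol, is lower than that for the trimethylsilyl member, 43.0 kcal/mol. Does the C9-C1 distance at the transition state go along with the barrier here? In this pair the lower barrier in electronic energy above the reactant at its lowest located minimum at ωB97M-V/def2-TZVP//B3LYP-D3(BJ)/def2-SVP in the gas phase goes with the shorter C9-C1 distance at the transition state.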